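You asked what this ruthenium hydride does to the ketone beside it, and the groups next to the metal come first. `COc1ccc(-n2cnc3cc([C:3](CBr)=[O:2])ccc32)cc1.[RuH2:1]<-1<-2(<-[NH:5](CC[P]2(C)C)CC[P]1(C)C)<-[C-]#[O+]>>COc1ccc(-n2cnc3cc([C@H:3](CBr)[O-:2])ccc32)cc1.[RuH+:1]<-1<-2(<-[P](C)(CC[NH:5]1CC[P]2(C)C)C)<-[C-]#[O+]`. In the starting complex Ru1 bears carbon monoxide and an amine pincer with two dimethylphosphino arms. Both geometries and energies are those of OrbMol v2 (a neural network potential). Ru1 also holds two hydrogens, and one of them, H1, is the atom to follow. N5, the amine nitrogen of the pincer, keeps its own hydrogen, H5. In the drawing an arrow marks a bond for which the ligand gives both electrons.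

The other molecule is a benzimidazole with a methoxyphenyl group on one ring nitrogen and a bromoacetyl group on the benzene ring. In that bromoacetyl group, C3 is the carbonyl carbon and O2 is its oxygen. At the start the two drawn molecules form a single complex. The change drawn is a hydride transfer from ruthenium to a carbonyl carbon, which gives an ion pair. By the drawing, C3-H1 forms, and Ru1-H1 breaks. In the drawn end, C3 carries O2, the former H1, the bromomethyl group and the benzimidazole ring. O2 carries a negative charge and Ru1 a positive one, and the metal keeps its carbon monoxide, its pincer and its other hydrogen.

The drawing leaves several questions open. How far has H1 travelled at the top of the barrier? What is H5 doing at that moment? What has become of the carbonyl and the pincer there? Where do O2 and H1 finish? What does the whole passage cost?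

No bond lengths are given for the start and the end, as too few were checked. Now look at H1 in flight. C3-H1 is 1.63 Å at the top of the barrier, and Ru1-H1 is 1.77 Å at the top of the barrier. At the top of the barrier the angle Ru1-H1-C3 comes to 147°. Turn next to the amine hydrogen. O2···H5 measures 1.73 Å at the top of the barrier, and at the top of the barrier N5-H5 comes to 1.04 Å. The angle N5-H5-O2 is 164° at the top of the barrier. O2-C3 comes to 1.25 Å at the top of the barrier, and Ru1-N5 is 2.18 Å at the top of the barrier.

Now go to the other end of the step. The step ends at an ion pair, in which O2 is held by H5 on N5. At the end H1 still bridges to Ru1, though the drawing shows no bond.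

OrbMol v2 approximates ωB97M-V/def2-TZVPD, and a small network trained at this level on similar steps corrected its electronic energies. With that in hand, follow the path from the complex to the ion pair. Barriers count from the starting minimum, as gas-phase electronic energy. The path begins with a climb of 5.5 kcal/mol to the saddle point. The start is one located arrangement of the partners, in one conformer, which need not be the lowest. Counted from the start, the final form is 1.6 kcal/mol higher. The electronic energies contain no zero-point energy, and a hydrogen moves in this step. Only this step of the cycle was calculated.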